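`C/[N:2]=[N+:5](\C)[N-:3]c1cccc(F)c1.FC(F)(F)[C:6]#[CH:1]`

In the structures as drawn, a methyl group sits on N2, a second methyl group sits on N5, a meta-fluorophenyl ring sits on N3, a trifluoromethyl group sits on C6 and a hydrogen sits on C1: `C/[N:2]=[N+:5](\C)[N-:3]c1cccc(F)c1.FC(F)(F)[C:6]#[CH:1]>>C[N:2]1[N:5](C)[N:3](c2cccc(F)c2)[C:6](C(F)(F)F)=[CH:1]1`. The step drawn here, read from left to right, is a 1,3-dipolar cycloaddition of an azimine to an alkyne. The azimine, `C/[N:2]=[N+:5](\C)[N-:3]c1cccc(F)c1`, is a chain of three nitrogen atoms with N5 in the middle and N2 and N3 at its ends. A double bond joins N2 and N5, and a single bond joins N5 and N3. The formal positive charge stands on N5 and the formal negative charge on N3. Each of the three nitrogen atoms bears one carbon substituent, and the fluorine of the aryl ring stands meta to the carbon attached to N3. The alkyne, `FC(F)(F)[C:6]#[CH:1]`, has a triple bond between C1 and C6: C1 is the terminal carbon, and C6 is the internal carbon that bears the trifluoromethyl group. Two bonds form. N2-C1 forms between the methyl-bearing end of the nitrogen chain and the terminal alkyne carbon. N3-C6 forms between the aryl-bearing end of the chain and the trifluoromethyl-bearing carbon. N2-N5 drops to a single bond. C1-C6 drops from a triple to a double bond. N5-N3 is drawn as a single bond on both sides of the arrow. In the transition state the reacting atoms form a ring of five atoms. The product, `C[N:2]1[N:5](C)[N:3](c2cccc(F)c2)[C:6](C(F)(F)F)=[CH:1]1`, is drawn uncharged and holds a new five-membered ring: N2 now bears C1 beside its methyl group, N3 now bears C6 beside its aryl ring, and the ring's carbon-carbon double bond carries the hydrogen on C1 and the trifluoromethyl group on C6. Counted from the separated molecules; in this class two molecules meet at the saddle point; all at B3LYP-D3(BJ)/def2-SVP, geometries and harmonic frequencies too, as ideal gases at 298.15 K and 1 atm each. A Gibbs free energy of activation adds to the electronic barrier the changes in zero-point energy, thermal enthalpy and, times minus the temperature, entropy. This reaction's barrier: 4.1 kcal/mol in electronic energy, 16.8 kcal/mol in free energy; the correction is +12.7 kcal/mol. The entropy term alone comes to +12.0 kcal/mol: at the saddle point two molecules move as one unit, and free motion has turned into vibration. 338 reactions of the class are counted: their median correction is +13.7 kcal/mol, and four of five run from +12.1 kcal/mol to +14.7 kcal/mol; here it lies inside that range. For a further reaction of the class: its electronic barrier plus 13.7 kcal/mol, margin 1.6 kcal/mol: enough in at least four of five counted reactions. Here: 17.8 kcal/mol by the sum, 16.8 kcal/mol by the calculation: 1.0 kcal/mol apart, inside the margin.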